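`o1c(-c2ccccc2)cc(=O)c2c1c(Cc1c(ccc(OC[CH:6]=[CH2:4])[c:2]1)O)c(O)cc2O`

The bonds to examine are C6-C2 and C4-C6 in the reaction as drawn, `o1c(-c2ccccc2)cc(=O)c2c1c(Cc1c(ccc(OC[CH:6]=[CH2:4])[c:2]1)O)c(O)cc2O>>[C@H:6]1([CH2:4])COc2ccc(O)c([c:2]12)Cc1c2c(c(cc1O)O)c(cc(-c1ccccc1)o2)=O`. C6-C2 has to form, and no bond is drawn as breaking. C4-C6 is a double bond in the reactant and drops to a single bond in the product. Which groups sit on or next to the reacting atoms? C2 is the ring carbon that bears the unpaired electron, flanked by the ring carbon that carries the allyl ether oxygen and by the ring carbon that carries the methylene bridge to the second aromatic unit. C6 is the inner alkene carbon of the allyl group; it bears C4, the terminal methylene carbon, and a methylene group tied to the ether oxygen. In the product, C6 is a ring member and C4 is a methylene radical carbon outside the ring. The reaction is a five-membered ring closure by an aryl radical onto an allyl group.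

How long is the forming bond at the saddle point, and how does C4-C6 stand there beside its length in the reactant? The allyl double bond appears as C4-C6 at 1.32 Å in the path's first minimum. The computed geometry has C6-C2 of length 2.36 Å at the saddle and C4-C6 at 1.34 Å at the saddle. Those two bonds measure C6-C2 at 1.53 Å at the path's end and C4-C6 at 1.48 Å at the end of the path.

How high does the barrier lie, and where does the step finish? The origin of the energies and structures is a neural network potential, OrbMol v2. In this account, values are gas-phase electronic energy, counted from the minimum on the reactant side. The computation gives a 2.7 kcal/mol barrier. The step comes out with a reaction energy of -33.6 kcal/mol, from the first minimum to the last. A single initial conformer lies behind the barrier. The potential imitates ωB97M-V with def2-TZVPD.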